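`O=[S@:8](c1ccc(C(F)(F)F)cc1)[O:3][CH2:2][CH:9]=[CH2:4]`

The single change between the two structures is the aryl group on S8: a 4-(trifluoromethyl)phenyl group in `[CH2:4]=[CH:9][CH2:2][O:3][S@:8](=O)c1ccc(C(F)(F)F)cc1` and a 3-methoxyphenyl group in `[CH2:4]=[CH:9][CH2:2][O:3][S@:8](=O)c1cccc(OC)c1`. The trifluoromethyl group stands para to S8 on its ring, the methoxy group meta to S8 on its ring. The rest is identical: S8 carries a doubly bonded oxygen and O3, and from O3 a chain runs through C2 and C9 to the terminal alkene carbon C4.

Where does the varied group stand relative to the reacting atoms? The reaction as drawn for the 4-(trifluoromethyl)phenyl member is `O=[S@:8](c1ccc(C(F)(F)F)cc1)[O:3][CH2:2][CH:9]=[CH2:4]>>O=[S@@:8](c1ccc(C(F)(F)F)cc1)([CH2:4][CH:9]=[CH2:2])=[O:3]`. C4-S8 forms and C2-O3 breaks. C9-C2 rises to a double bond, C4-C9 drops to a single bond, and O3-S8 rises to a double bond. At the transition state S8, O3, C2, C9 and C4 form a ring of five atoms. The aryl ring is bonded directly to S8, an atom that gains a bond.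

What does exchanging one aryl group for the other do to the barrier? Energies are given in electronic energy at ωB97M-V/def2-TZVP//B3LYP-D3(BJ)/def2-SVP in the gas phase, unless something else is named, and a barrier is counted from the reactant at its lowest located minimum. From the 3-methoxyphenyl member to the 4-(trifluoromethyl)phenyl member the barrier in electronic energy above the reactant at its lowest located minimum at ωB97M-V/def2-TZVP//B3LYP-D3(BJ)/def2-SVP in the gas phase goes up by 1.3 kcal/mol, from 34.9 kcal/mol to 36.2 kcal/mol.

What do the bonds look like at each transition state? The varied group stands on S8. The bond to ask about is C4-S8, the one that forms at that atom, and its partner is C2-O3. Which of the two has come further in each member? The bond orders are of Wiberg's kind, in the IAO basis and the charges are IAO charges, at B3LYP-D3(BJ)/def2-SVP. C2-O3 is further along than C4-S8 at the transition state of the 4-(trifluoromethyl)phenyl member. In the calculation, at the transition state of the 3-methoxyphenyl member, C2-O3 is further along than C4-S8.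

Where on the path do the two saddle points stand? The transition state is central in both members.

How do the two members compare in overall bond progress, in the charges on the reacting atoms and in how evenly the bonds change? The two members are about the same in the mean share of their change in bond order that the two forming and breaking bonds have made, the charge on C4, the charge on C2, the charge on O3, the charge on S8 and the synchronicity, all at the transition state.

Where does the step end? Each product has S8 bonded to C4, to two oxygens and to its aryl ring, as in `C=CCS(=O)(=O)c1ccc(C(F)(F)F)cc1` and `C=CCS(=O)(=O)c1cccc(OC)c1`. The 4-(trifluoromethyl)phenyl structure comes to a reaction energy of -11.6 kcal/mol in electronic energy between the reactant and the product, each at its lowest located minimum at ωB97M-V/def2-TZVP//B3LYP-D3(BJ)/def2-SVP in the gas phase for the 4-(trifluoromethyl)phenyl member. Its counterpart shows a reaction energy of -12.6 kcal/mol in electronic energy between the reactant and the product, each at its lowest located minimum at ωB97M-V/def2-TZVP//B3LYP-D3(BJ)/def2-SVP in the gas phase for the 3-methoxyphenyl member.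

And what do the barriers look like at the level that produced the geometries? The barrier in electronic energy above the reactant at its lowest located minimum at B3LYP-D3(BJ)/def2-SVP in the gas phase for the 3-methoxyphenyl member, 33.6 kcal/mol, is lower than that for the 4-(trifluoromethyl)phenyl member, 35.1 kcal/mol.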